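`CC1(C[Si](C)(C)C)C[C:7](=[O+:6][O-:3])C1`

I start with the drawing. C7 is a member of a four-membered ring, and a methylene group sits on each side of it. Outside the ring, C7 carries O6 through a double bond. O6 bears a positive formal charge and holds O3, which bears a negative one. Across the ring from C7 stands a quaternary carbon with a methyl group and a trimethylsilylmethyl group. Neither of those groups takes part in the bond changes as drawn.

Here is the step: `CC1(C[Si](C)(C)C)C[C:7](=[O+:6][O-:3])C1>>C[Si](C)(C)C[C@]1(C)C[C@@:7]2(C1)[O:6][O:3]2`. The step drawn here, read from left to right, is a closure of a carbonyl oxide to a dioxirane. C7-O3 is the new bond. C7-O6 drops to a single bond. The product holds a three-membered ring of one carbon and two oxygens.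

Now my questions. How high is the climb to the saddle point? Which number do I call the barrier? How far does it move when I change the kind of energy? And where do I count from?

I fix the convention now. Unless something else is named, barriers are counted from the reactant at its lowest located minimum and given in electronic energy, in the gas phase, at ωB97M-V/def2-TZVP//B3LYP-D3(BJ)/def2-SVP. The bare electronic energy is my starting entry. The closure meets a barrier that comes to 17.4 kcal/mol above the reactant at its lowest located minimum, in electronic energy at ωB97M-V/def2-TZVP//B3LYP-D3(BJ)/def2-SVP in the gas phase.

Zero-point energy is the next term. I note a barrier that comes to 16.5 kcal/mol above the reactant at its lowest located minimum, in electronic energy with zero-point energy at ωB97M-V/def2-TZVP//B3LYP-D3(BJ)/def2-SVP in the gas phase. Going from electronic energy to electronic energy with zero-point energy at B3LYP-D3(BJ)/def2-SVP in the gas phase moves the barrier, counted from the reactant at its lowest located minimum, by 0.9 kcal/mol: the two values count as about the same.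

I go one term on. I now have a barrier that comes to 16.2 kcal/mol above the reactant at its lowest located minimum, in enthalpy at ωB97M-V/def2-TZVP//B3LYP-D3(BJ)/def2-SVP in the gas phase. Going from electronic energy to enthalpy at B3LYP-D3(BJ)/def2-SVP in the gas phase lowers the barrier, counted from the reactant at its lowest located minimum, by 1.2 kcal/mol.

Now I move to free energy. The saddle point carries a barrier that comes to 17.3 kcal/mol above the reactant at its lowest located minimum, in free energy (harmonic, 1 atm) at ωB97M-V/def2-TZVP//B3LYP-D3(BJ)/def2-SVP in the gas phase. Next I change the treatment of the low modes. That gives a barrier that comes to 17.0 kcal/mol above the reactant at its lowest located minimum, in free energy (low modes after Grimme, 1 atm) at ωB97M-V/def2-TZVP//B3LYP-D3(BJ)/def2-SVP in the gas phase.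

A standard state fixes the reference concentration or pressure at which each species is taken, and a free energy refers to that reference. Then I switch the standard state. For the harmonic treatment I write a barrier that comes to 17.3 kcal/mol above the reactant at its lowest located minimum, in free energy (harmonic, 1 M) at ωB97M-V/def2-TZVP//B3LYP-D3(BJ)/def2-SVP in the gas phase. With the other treatment of the low modes I reach a barrier that comes to 17.0 kcal/mol above the reactant at its lowest located minimum, in free energy (low modes after Grimme, 1 M) at ωB97M-V/def2-TZVP//B3LYP-D3(BJ)/def2-SVP in the gas phase.

One question remains: where does the count begin? So far every count starts from the zero I fixed above. The path itself has a minimum at its reactant end, and that is a starting point of its own. From there the climb comes out as a barrier that comes to 17.2 kcal/mol above the minimum at the reactant end of the path, in electronic energy at ωB97M-V/def2-TZVP//B3LYP-D3(BJ)/def2-SVP in the gas phase.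

Now I turn to where the step leads. The closure has a -21.0 kcal/mol reaction energy between the minima at the two ends of the path, in electronic energy at B3LYP-D3(BJ)/def2-SVP in the gas phase. It also shows a -24.9 kcal/mol reaction energy between the minima at the two ends of the path, in electronic energy at ωB97M-V/def2-TZVP//B3LYP-D3(BJ)/def2-SVP in the gas phase.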